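Start with the drawing, since it is the one thing here that needs no trust: `c1ccc([N+:6](=[CH2:4])[O-:5])cc1.COC(=O)O[CH:1]=[CH2:8]>>COC(=O)O[C@@H:1]1[O:5][N:6](c2ccccc2)[CH2:4][CH2:8]1`. C4 is a methylene carbon double-bonded to N6. N6 carries a positive charge, a phenyl ring and O5, which carries a negative charge. On the other partner, C8 is a methylene end, and C1 bears the methoxycarbonyloxy group through an oxygen. Two bonds must form: C4-C8 and O5-C1. The product contains a five-membered ring.

The step drawn here, read from left to right, is a 1,3-dipolar cycloaddition of a nitrone to an alkene.

How high should the climb be, judged from these structures alone? The forecaster reasoned that the nitrone would give up conjugation and that both partners would pay to distort. It expected charge transfer to offset that cost only weakly. And what should the step release? The forecaster expected a clear release of energy, since two pi bonds would be traded for two sigma bonds. It reasoned that the weak nitrogen-oxygen single bond and the lost conjugation would limit that release.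

What must be fixed before a number can mean anything? Unless something else is named, barriers are counted from the separated molecules and given in electronic energy, in the gas phase, at ωB97M-V/def2-TZVP//B3LYP-D3(BJ)/def2-SVP. The transition state is exo, and its reacting atoms form a ring of five. The calculation places it at a barrier of 6.7 kcal/mol above the separated molecules, in electronic energy at ωB97M-V/def2-TZVP//B3LYP-D3(BJ)/def2-SVP in the gas phase. The blind forecast of 15.0 kcal/mol for the barrier in electronic energy above the separated molecules at ωB97M-V/def2-TZVP//B3LYP-D3(BJ)/def2-SVP in the gas phase lies 8.3 kcal/mol over the calculated value.

Is bare electronic energy the right quantity, though? Zero-point energy is the vibrational energy that a molecule keeps even in its lowest state. With that term included, the saddle point stands at a barrier of 8.2 kcal/mol above the separated molecules, in electronic energy with zero-point energy at ωB97M-V/def2-TZVP//B3LYP-D3(BJ)/def2-SVP in the gas phase. Enthalpy comes next, with a barrier of 7.6 kcal/mol above the separated molecules, in enthalpy at ωB97M-V/def2-TZVP//B3LYP-D3(BJ)/def2-SVP in the gas phase. What happens once free energy enters? The answer is a barrier of 20.8 kcal/mol above the separated molecules, in free energy (harmonic, 1 atm) at ωB97M-V/def2-TZVP//B3LYP-D3(BJ)/def2-SVP in the gas phase. Does the treatment of the low modes matter? A different treatment yields a barrier of 22.2 kcal/mol above the separated molecules, in free energy (low modes after Grimme, 1 atm) at ωB97M-V/def2-TZVP//B3LYP-D3(BJ)/def2-SVP in the gas phase. And the standard state? Changing it brings a barrier of 18.9 kcal/mol above the separated molecules, in free energy (harmonic, 1 M) at ωB97M-V/def2-TZVP//B3LYP-D3(BJ)/def2-SVP in the gas phase. Both changes at once bring a barrier of 20.3 kcal/mol above the separated molecules, in free energy (low modes after Grimme, 1 M) at ωB97M-V/def2-TZVP//B3LYP-D3(BJ)/def2-SVP in the gas phase.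

From where should the count begin? The minimum at the reactant end of the path is the complex of the two partners, a second possible zero. From there the climb comes out as a barrier of 14.6 kcal/mol above the complex of the two partners, in electronic energy at ωB97M-V/def2-TZVP//B3LYP-D3(BJ)/def2-SVP in the gas phase. The same start also offers a barrier of 16.7 kcal/mol above the complex of the two partners, in free energy (harmonic, 1 atm) at ωB97M-V/def2-TZVP//B3LYP-D3(BJ)/def2-SVP in the gas phase. How far apart do the two zeros lie? Counted from the complex of the two partners the barrier in electronic energy at B3LYP-D3(BJ)/def2-SVP in the gas phase is 10.9 kcal/mol higher than counted from the separated molecules. One caution: in a basis of this size each partner borrows the other's basis functions once the two are close, which lowers the complex and the transition state by a few kcal/mol against the separated molecules (basis-set superposition).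

Where does the step lead? The two sides show a reaction energy of -46.0 kcal/mol between the separate, relaxed molecules of the two sides, in electronic energy at ωB97M-V/def2-TZVP//B3LYP-D3(BJ)/def2-SVP in the gas phase. The blind forecast of -26.0 kcal/mol for the reaction energy in electronic energy between the separate, relaxed molecules of the two sides at ωB97M-V/def2-TZVP//B3LYP-D3(BJ)/def2-SVP in the gas phase lies 20.0 kcal/mol over the calculated value. The path has a reaction energy of -36.7 kcal/mol between the minima at the two ends of the path, in electronic energy at ωB97M-V/def2-TZVP//B3LYP-D3(BJ)/def2-SVP in the gas phase. The geometry method gives a reaction energy of -30.4 kcal/mol between the minima at the two ends of the path, in electronic energy at B3LYP-D3(BJ)/def2-SVP in the gas phase.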